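In `C[C:4](=[CH2:5])[CH2:1][O:6][S@:9](=O)c1cccc(C#N)c1>>C[C:4]([CH2:5][S:9](=O)(c1cccc(C#N)c1)=[O:6])=[CH2:1]`, C5-S9 has to be made and C1-O6 has to be broken.

As drawn, from left to right, this step is a [2,3] rearrangement of an allyl sulfinate to an allyl sulfone.

What is the starting molecule? It is the sulfinate `[CH2:5]=[C:4](C)[CH2:1][O:6][S@:9](=O)c1cccc(C#N)c1`, in which the oxygen O6 links the sulfur S9 to the methylene carbon C1. C1 is bonded to C4, and C4 bears a methyl group and a double bond to the methylene end C5.

What sits at the sulfur? Besides O6, S9 carries another oxygen through a double bond and a benzene ring with a cyano group meta to the sulfur. Its configuration is drawn as defined.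

Which atoms take part in the reaction? The chain of C1, C4 and C5 supplies the three carbons, and O6 and S9 supply the other two reacting atoms. At the saddle point these atoms form a ring of five atoms.

What is new in the product `[CH2:1]=[C:4](C)[CH2:5][S:9](=O)(=[O:6])c1cccc(C#N)c1`? C5-S9 now joins the sulfur to a methylene carbon, and C5-C4 drops to a single bond. C4-C1 rises to a double bond, which makes C1 the methylene end of the alkene. O6-S9 rises to a double bond, and S9 is now a sulfone sulfur bearing two oxygens, the cyano-substituted ring and C5. The drawing of the product marks no configuration at S9.

The geometries come from B3LYP-D3(BJ)/def2-SVP; the barriers, electronic energies in the gas phase, count from the reactant at its lowest located minimum. From B3LYP-D3(BJ)/def2-SVP to ωB97M-V/def2-TZVP this step's barrier goes from 36.4 kcal/mol to 37.4 kcal/mol: by +1.0 kcal/mol. Computed alike, 98 steps of its class show a median move of +0.7 kcal/mol; the middle eight tenths reach from -0.7 kcal/mol to +1.6 kcal/mol: this step lies inside that span. Here the allowance outweighs the class's median move, +0.7 kcal/mol; take what B3LYP-D3(BJ)/def2-SVP gives for the barrier of a next step computed alike, add the class's median, and the result estimates the ωB97M-V/def2-TZVP barrier within an allowance of 1.4 kcal/mol: no fewer than eight of ten counted steps lay within the allowance. By themselves this step's two barriers differ by 1.0 kcal/mol; the sum with the median is 37.1 kcal/mol, 0.3 kcal/mol the distance left: within the allowance. The 98 steps counted do not include this step.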